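The reactant `C[C:6](=[C:2]=O)[C@@H:5](N)[C:3](N)=O` can be read directly from its drawn structure. C6 carries a methyl group and is doubly bonded to C2, the central carbon of a ketene unit whose other neighbour is oxygen. C6 is also singly bonded to C5, a stereogenic carbon that bears one hydrogen, an amino group and C3. C3 is the carbonyl carbon of a primary amide. In the product `C/[C:6]([C:2](=O)[C:3](N)=O)=[CH:5]\N` the amide carbon sits on C2, which is drawn as a ketone carbon, and C5 has become the amino-bearing terminus of a double bond to C6.

Setting the two drawings side by side gives the list of changes. C3-C5 breaks. C2-C3 forms. C2-C6 drops to a single bond, and C6-C5 rises to a double bond. The four atoms C2, C6, C5 and C3 make up a ring of four at the saddle point, so the amide group is exchanged between the two carbons that flank C6.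

A forecaster who saw only the structures reasoned about the groups around these atoms. The forecaster thought that the central ketene carbon would act as an accepting centre for the migrating amide carbon. It reasoned that the amino group on C5 should stabilise positive character arising as the bond to C3 loosens, so that the breaking bond could advance further than the forming one. The forecaster pictured a breaking bond stretched beyond a normal single bond, and it expected the forming contact to be long as well. The barrier was expected to be lowered by the amino group and by the ketene carbon, while the forecaster thought that bending the cumulene and bridging a carbon would still cost energy.

The geometry of the saddle point comes next. For the two contacts of the amide carbon the calculation gives this comparison: C2-C3 at the transition state, 2.12 Å, is shorter than C3-C5, 2.18 Å. On the breaking bond, the blind forecast of 1.85 Å for C3-C5 at the transition state came out 0.33 Å too short. On the forming bond, the forecast of 2.05 Å for C2-C3 came out 0.07 Å too short, which counts as a hit.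

Distances alone do not say how much bonding each contact holds, and for that a definition is needed: charges are IAO charges and bond orders are Wiberg bond orders in the IAO basis, at B3LYP-D3(BJ)/def2-SVP on the data set's geometries. The calculation gives C3-C5 with a bond order of 0.32 at the transition state and C2-C3 with a bond order of 0.33. The two bonds of the carbon frame are described by C2-C6 with a bond order of 1.51 and C6-C5 with a bond order of 1.10. On how far each has come: C3-C5 has made 65% of its change in bond order, and C2-C3 has made 36% of its change in bond order. On the two changing bonds: the blind forecast that C3-C5 would be further along than C2-C3 at the transition state has the numbers leaning in its favour: they put C3-C5 ahead, though not by enough on every measure for a firm call. For the pair as a whole, the two forming and breaking bonds have made 50% of their change in bond order on average at the transition state. On the position of the saddle point between the two sides, this is a central transition state.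

The forecaster's argument rested on charge at the reacting carbons, which raises the question of what those atoms carry. The calculation gives C5 with a charge of 0.06 e at the transition state, beside C3 with a charge of 0.27 e and C2 with a charge of 0.34 e.

Only now does the question of height arise, and it needs a convention: barriers are counted from the reactant as the data set optimised it on its own; unless something else is named they are given in electronic energy, in the gas phase, at B3LYP-D3/TZVP. The RGD1 data set reports no path followed from this saddle point at a DFT level; it assigned the saddle point to this reaction with a trained classifier; the energies, at B3LYP-D3/TZVP, are the set's own, and the bond orders and charges are ours, at B3LYP-D3(BJ)/def2-SVP on the set's geometries. The data set lists this step in the opposite direction: the side told here as the reactant is the one that it lists as the product, and the barrier told here is counted from the data set's own energies of the saddle point and of that side.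

For the shift of the amide group the calculation gives a 49.8 kcal/mol barrier in electronic energy at B3LYP-D3/TZVP in the gas phase (above the reactant as the data set optimised it on its own). On this quantity, the blind forecast of 27.0 kcal/mol for the barrier in electronic energy at B3LYP-D3/TZVP in the gas phase (above the reactant as the data set optimised it on its own) came out 22.8 kcal/mol too low. The comparison of ketene and keto amide comes out as a reaction energy of -17.5 kcal/mol in electronic energy at B3LYP-D3/TZVP in the gas phase (between the molecules of the two sides, each as the data set optimised it on its own). For the way back the calculation gives a reverse barrier of 67.3 kcal/mol in electronic energy at B3LYP-D3/TZVP in the gas phase (above the product as the data set optimised it on its own).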